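`Cl[C:5]([CH:1]=[C:2]=[O:7])=[O:8].CC(C)[CH:6]=[O:9]>>CC(C)[C@H:6]1[O:8][C:5](Cl)=[CH:1][C:2](=[O:7])[O:9]1`

`Cl[C:5]([CH:1]=[C:2]=[O:7])=[O:8].[CH2:6]=[O:9]>>Cl[C:5]1=[CH:1][C:2](=[O:7])[O:9][CH2:6][O:8]1`

Read from left to right, both reactions drawn here are of one class: each is a [4+2] cycloaddition of an alpha-oxoketene with a carbonyl compound to a 1,3-dioxin-4-one.

What stays the same in both reactions is the alpha-oxoketene. Its ketene carbon C2 carries O7 and is doubly bonded to C1, and C1 is joined to the acid chloride carbon C5, which bears the chlorine and the oxygen O8. The partner is an aldehyde in each case: isobutyraldehyde in the isopropyl member and formaldehyde in the hydrogen member, with C6 as the carbonyl carbon and O9 as the carbonyl oxygen. In both reactions two bonds form, O8-C6 and C2-O9, and no atom parts from its neighbour. C6-O9, O8-C5 and C1-C2 each drop to a single bond, and C5-C1 rises to a double bond. O7 remains the carbonyl oxygen on C2. The one group that is changed sits directly on C6, an atom that takes on a new bond: an isopropyl group in the isopropyl member, a hydrogen atom in the hydrogen member. Each product is a six-membered ring. Its ring atoms run C6, O8, C5, C1, C2, O9, with the chlorine on C5. C6 of the isopropyl member's product carries one hydrogen and the isopropyl group, and C6 of the hydrogen member's product carries two hydrogens.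

The numbers compared are electronic energies in the gas phase; at 1.0 kcal/mol or less a gap counts as too close to call; the geometries come from B3LYP-D3(BJ)/def2-SVP for both levels; for either member a barrier is the height above the separated molecules. At M06-2X/def2-TZVP one finds a barrier of 3.9 kcal/mol for the isopropyl member and of 5.9 kcal/mol for the hydrogen member; between the two lies a gap of 2.0 kcal/mol, the isopropyl member being the lower. At ωB97M-V/def2-TZVP, the isopropyl member has a barrier of 3.0 kcal/mol and the hydrogen member one of 5.1 kcal/mol; between the two lies a gap of 2.1 kcal/mol, the isopropyl member being the lower. Set against M06-2X/def2-TZVP, ωB97M-V/def2-TZVP moves the isopropyl member's barrier by -0.9 kcal/mol and the hydrogen member's by -0.8 kcal/mol; the hydrogen member's barrier less the isopropyl member's makes a gap of +2.0 kcal/mol before the change and of +2.1 kcal/mol after, a move of 0.1 kcal/mol. Over 628 counted pairs, made of 377 reactions of this class, the median size of a barrier's move is 1.3 kcal/mol, that of a gap's move 0.3 kcal/mol; 0.6 kcal/mol or less is the move of eight gaps in ten; of the 302 pairs whose gap is called at M06-2X/def2-TZVP, the order at ωB97M-V/def2-TZVP is the same in 245, the reverse in none and too close to call in 57; the count takes in this pair too. With a further pair of the class in view, the gap at M06-2X/def2-TZVP carries over to ωB97M-V/def2-TZVP as it is, within 0.6 kcal/mol in eight cases of ten; the barriers themselves move at least twice as far: 1.3 kcal/mol in the median against 0.3 kcal/mol; what is counted is what the change of level does to a pair's gap, not the error of either level. The gap of this pair moves by 0.1 kcal/mol, which lies within the 0.6 kcal/mol that covers eight cases of ten; the order of the two holds, with the isopropyl member the lower at M06-2X/def2-TZVP as at ωB97M-V/def2-TZVP.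

How often such an estimate holds was counted on some computed cases of the class; for further cases it may hold less often.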